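Let us begin with the groups around the reacting atoms in `COC=[C:6]=[O:4].CC(C)[C:1](C)=[C:7]=O>>CO/C=[C:6]1\[O:4][C:7](=O)[C@:1]1(C)C(C)C`. On the left-hand molecule, C6 is the central carbon of the cumulated unit, O4 is its oxygen, and the carbon on its other side bears a methoxy group and a hydrogen. On the right-hand molecule, C1 bears a methyl group and an isopropyl group, and C7 is the central carbon, with its own oxygen.

Now we read across the arrow. C1-C6 is a new bond, and C7-O4 is a new bond, so C1, C6, O4 and C7 make up a four-membered ring in the product. C1-C7 drops to a single bond, and C6-O4 drops to a single bond as well. C7 keeps its outer oxygen as a carbonyl group. The methoxy-bearing carbon keeps its double bond to C6, and that double bond now lies outside the ring. C1 ends up bonded to four carbons: the methyl carbon, the isopropyl carbon and the two ring carbons.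

As drawn, from left to right, this step is a [2+2] cycloaddition of two ketenes to a 4-alkylidene beta-lactone (the diketene type).

The saddle point and the minima on both sides were optimised at B3LYP-D3(BJ)/def2-SVP, and every other level we take up is a single point on those geometries. How high is the barrier to this ring? What reaction energy goes with it? And how far do these two numbers differ from one level to the next?

For what follows, energies are given in electronic energy at B3LYP-D3(BJ)/def2-SVP in the gas phase, unless something else is named, and a barrier is counted from the separated molecules. The calculation finds a barrier of 7.9 kcal/mol in electronic energy above the separated molecules at B3LYP-D3(BJ)/def2-SVP in the gas phase. Across the whole step we have a -42.8 kcal/mol reaction energy in electronic energy between the separate, relaxed molecules of the two sides at B3LYP-D3(BJ)/def2-SVP in the gas phase.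

We write the next level on the board, which changes the basis set. Here the step has a barrier of 7.0 kcal/mol in electronic energy above the separated molecules at B3LYP-D3(BJ)/6-31G(d)//B3LYP-D3(BJ)/def2-SVP in the gas phase. Its overall energy change is a -43.3 kcal/mol reaction energy in electronic energy between the separate, relaxed molecules of the two sides at B3LYP-D3(BJ)/6-31G(d)//B3LYP-D3(BJ)/def2-SVP in the gas phase. Set against B3LYP-D3(BJ)/def2-SVP, B3LYP-D3(BJ)/6-31G(d)//B3LYP-D3(BJ)/def2-SVP moves the barrier, counted from the separated molecules, by 0.9 kcal/mol, which counts as about the same, both in electronic energy in the gas phase.

The last level on our board has a different functional and a different basis set. The saddle point now comes out with a barrier of 10.9 kcal/mol in electronic energy above the separated molecules at ωB97M-V/def2-TZVP//B3LYP-D3(BJ)/def2-SVP in the gas phase. For the step as a whole we read a -42.8 kcal/mol reaction energy in electronic energy between the separate, relaxed molecules of the two sides at ωB97M-V/def2-TZVP//B3LYP-D3(BJ)/def2-SVP in the gas phase. Set against B3LYP-D3(BJ)/def2-SVP, ωB97M-V/def2-TZVP//B3LYP-D3(BJ)/def2-SVP raises the barrier, counted from the separated molecules, by 3.0 kcal/mol, both in electronic energy in the gas phase.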